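What is the barrier of `c1ccc([C:9]#[N+:8][S-:1])cc1.Fc1cccc([CH:3]=[CH2:7])c1>>Fc1cccc([C@@H:3]2[C:9](c3ccccc3)=[N:8][S:1][CH2:7]2)c1`, and how does its transition state look?

The forecaster could see the structures, the bonds that change, the level, the medium and what was asked, and it could see no number of the calculation. As drawn, from left to right, this step is a 1,3-dipolar cycloaddition of a nitrile sulfide to an alkene. Partner A is `[S-:1][N+:8]#[C:9]c1ccccc1`, which bears S1, N8 and C9, and partner B is `[CH2:7]=[CH:3]c1cccc(F)c1`, which bears C3 and C7.

Partner A is a chain of S1, N8 and C9 with a phenyl ring on C9. Sulfur carries the negative formal charge and nitrogen the positive one. Partner B has a vinyl group on a benzene ring, with fluorine meta to it. C3 is the alkene carbon bound to that ring, and C7 is the terminal methylene. Two bonds form, C9-C3 and S1-C7. C3-C7 drops to a single bond. C9-N8, drawn as a triple bond, stands as a double bond in the product. The product carries a five-membered ring.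

The forecaster reasoned that the sulfur of partner A was large and diffuse, so S1-C7 should be long at the transition state. The forecaster expected C9-C3 to be the shorter contact, between a small carbon and the benzylic carbon C3. The forecaster judged partner A reactive and the step strongly exothermic, and it concluded that the barrier should be low. The forecaster expected an early transition state, with both forming bonds still distant from their final lengths.

Now the calculation. Along the path the bonds change in one stage. The opening question is the geometry of the saddle point. At the carbon end of the new ring, the optimised structure has a C9-C3 distance of 2.26 Å at the transition state. The forecast of 2.20 Å for C9-C3 came out 0.06 Å too short, which counts as a hit. At the sulfur end, the same structure has an S1-C7 distance of 2.52 Å. The forecast of 2.65 Å for S1-C7 came out 0.13 Å too long, which counts as a hit. For comparison, the closed ring has a C9-C3 distance of 1.54 Å at the product end of the path and an S1-C7 distance of 1.85 Å.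

Bond orders are the next measure, and by bond order is meant the Wiberg bond order in the IAO basis, by charge the IAO charge, at B3LYP-D3(BJ)/def2-SVP. The saddle point has a C9-C3 bond order of 0.28 at the transition state and an S1-C7 bond order of 0.37. Among the old multiple bonds, the same point has a C9-N8 bond order of 2.15 and a C3-C7 bond order of 1.53. C9-C3 has covered 29% of the way to its product bond order, and S1-C7 has covered 38% of the way to its product bond order. The two forming bonds have made 33% of their change in bond order on average. As for its place along the reaction coordinate, the blind forecast that the transition state would be early holds: the saddle point is early.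

Electron flow between the partners is the next item. Partner A has given up 0.07 e of charge at the transition state, and partner B has taken up 0.07 e of charge at the transition state. The atom S1 goes from a charge of -0.11 e on S1 at the reactant end of the path to a charge of 0.06 e on S1 at the transition state.

For the energies, what follows is enthalpy at ωB97M-V/def2-TZVP on geometries from B3LYP-D3(BJ)/def2-SVP in the gas phase, with each barrier counted from the separated molecules, wherever nothing else is named. The frontier orbitals of the separate partners open this part. Partner A has the HOMO of partner A at -5.7 eV at B3LYP-D3(BJ)/def2-SVP and the LUMO of partner A at -1.9 eV at B3LYP-D3(BJ)/def2-SVP. Partner B has the HOMO of partner B at -6.5 eV at B3LYP-D3(BJ)/def2-SVP and the LUMO of partner B at -1.3 eV at B3LYP-D3(BJ)/def2-SVP. The gap from the HOMO of partner A to the LUMO of partner B at B3LYP-D3(BJ)/def2-SVP, 4.4 eV, and the gap from the HOMO of partner B to the LUMO of partner A at B3LYP-D3(BJ)/def2-SVP, 4.5 eV, are about the same.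

Reshaping the partners has its price. Partner A needs 18.7 kcal/mol of electronic energy to distort partner A into its transition-state shape at B3LYP-D3(BJ)/def2-SVP in the gas phase. Partner B needs 6.6 kcal/mol of electronic energy to distort partner B into its transition-state shape at B3LYP-D3(BJ)/def2-SVP in the gas phase. Set against that price stands an electronic interaction energy of -23.0 kcal/mol between the two distorted partners at the transition state at B3LYP-D3(BJ)/def2-SVP in the gas phase.

Over the whole step, the calculation gives a -48.2 kcal/mol reaction energy at ωB97M-V/def2-TZVP//B3LYP-D3(BJ)/def2-SVP in the gas phase, in enthalpy, between the separate, relaxed molecules of the two sides. The climb itself opens with the electronic figure, a 2.2 kcal/mol barrier at B3LYP-D3(BJ)/def2-SVP in the gas phase, in electronic energy, above the separated molecules. The quantity asked for is a 5.6 kcal/mol barrier at ωB97M-V/def2-TZVP//B3LYP-D3(BJ)/def2-SVP in the gas phase, in enthalpy, above the separated molecules. The blind forecast of 10.0 kcal/mol for the barrier in enthalpy above the separated molecules at ωB97M-V/def2-TZVP//B3LYP-D3(BJ)/def2-SVP in the gas phase came out 4.4 kcal/mol too high.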